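`COC(OC)/[C:4](C)=[S+:3]/[O-:9].FC(F)(F)[C:5]#[CH:2]`

The ring of atoms in which the bonds change has five members at the saddle point, C4, S3, O9, C5 and C2, and they come from this step: `COC(OC)/[C:4](C)=[S+:3]/[O-:9].FC(F)(F)[C:5]#[CH:2]>>COC(OC)[C@:4]1(C)[S:3][O:9][C:5](C(F)(F)F)=[CH:2]1`.

Left partner first, `COC(OC)/[C:4](C)=[S+:3]/[O-:9]`. C4 carries a methyl group and a carbon with two methoxy groups, and it is double-bonded to S3. S3 has the formal positive charge, and O9, bonded to S3, has the formal negative charge. The right partner, `[CH:2]#[C:5]C(F)(F)F`, is a terminal alkyne: C5 bears the trifluoromethyl group, C2 bears the hydrogen. The drawing joins the ends of the two partners in one particular way, C4 to C2 and O9 to C5. So two new bonds appear, C4-C2 and O9-C5. C4-S3 drops to a single bond, and C2-C5 drops to a double bond. On the product side, `COC(OC)[C@@:4]1(C)[CH:2]=[C:5](C(F)(F)F)[O:9][S:3]1`, the formal charges are gone and C2 still has its hydrogen.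

The step drawn here, read from left to right, is a 1,3-dipolar cycloaddition of a sulfine (a thiocarbonyl oxide) to an alkyne.

For the record of how this was done: the saddle point and the minima on both sides were optimised at B3LYP-D3(BJ)/def2-SVP, and each other level in these notes is a single point on those geometries. Open questions for me. How high is the barrier at the geometry's own level? What does each single point do to that barrier, and in which direction? What becomes of the reaction energy from level to level?

The level is B3LYP-D3(BJ)/def2-SVP in the gas phase and the energies are given in electronic energy, unless something else is named; a barrier is counted from the separated molecules.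

Shifts come first, one level at a time, each counted from the geometry's own level. For the first single point on my list, in electronic energy in the gas phase, the change from B3LYP-D3(BJ)/def2-SVP to B3LYP/6-31G(d)//B3LYP-D3(BJ)/def2-SVP raises the barrier, counted from the separated molecules, by 7.5 kcal/mol. A different functional comes next, and in electronic energy in the gas phase, the change from B3LYP-D3(BJ)/def2-SVP to M06-2X/6-311+G(d,p)//B3LYP-D3(BJ)/def2-SVP raises the barrier, counted from the separated molecules, by 5.0 kcal/mol. With that same functional on a second basis set, in electronic energy in the gas phase, the change from B3LYP-D3(BJ)/def2-SVP to M06-2X/def2-TZVP//B3LYP-D3(BJ)/def2-SVP raises the barrier, counted from the separated molecules, by 10.6 kcal/mol. For the last functional of the set, in electronic energy in the gas phase, the change from B3LYP-D3(BJ)/def2-SVP to ωB97X-D/def2-TZVP//B3LYP-D3(BJ)/def2-SVP raises the barrier, counted from the separated molecules, by 13.4 kcal/mol.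

Now the barriers themselves, in the same order of levels. The barrier in electronic energy above the separated molecules in the gas phase, always with the saddle point and the minima on both sides as optimised at B3LYP-D3(BJ)/def2-SVP, comes to 10.5 kcal/mol at B3LYP-D3(BJ)/def2-SVP, 18.0 kcal/mol at B3LYP/6-31G(d), 15.6 kcal/mol at M06-2X/6-311+G(d,p), 21.2 kcal/mol at M06-2X/def2-TZVP and 24.0 kcal/mol at ωB97X-D/def2-TZVP.

Now the reaction energies, again level by level in that order. For the geometry's own level the calculation gives a reaction energy in electronic energy between the separate, relaxed molecules of the two sides at B3LYP-D3(BJ)/def2-SVP in the gas phase that comes to -66.0 kcal/mol. The first single point on my list carries a reaction energy in electronic energy between the separate, relaxed molecules of the two sides at B3LYP/6-31G(d)//B3LYP-D3(BJ)/def2-SVP in the gas phase that comes to -57.5 kcal/mol. Then comes a reaction energy in electronic energy between the separate, relaxed molecules of the two sides at M06-2X/6-311+G(d,p)//B3LYP-D3(BJ)/def2-SVP in the gas phase that comes to -64.7 kcal/mol. Next to it in my notes stands a reaction energy in electronic energy between the separate, relaxed molecules of the two sides at M06-2X/def2-TZVP//B3LYP-D3(BJ)/def2-SVP in the gas phase that comes to -54.8 kcal/mol. The list closes with a reaction energy in electronic energy between the separate, relaxed molecules of the two sides at ωB97X-D/def2-TZVP//B3LYP-D3(BJ)/def2-SVP in the gas phase that comes to -51.9 kcal/mol.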